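Notes on one step, for later use. The forecaster could see the structures, the bonds that change, the level, the medium and the question; it could see no number from the calculation. The step as drawn: `c1csc([CH:5]=[CH2:10])n1.O=[N+]([O-])c1ccc([C:3](=[O:9])[O:1][OH:6])cc1>>c1csc([C@@H:5]2[CH2:10][O:6]2)n1.O=[N+]([O-])c1ccc([C:3]([OH:9])=[O:1])cc1`. As drawn, from left to right, this step is an epoxidation of an alkene by a peracid (the Prilezhaev reaction). Partner A is `[CH2:10]=[CH:5]c1nccs1`, which bears C5 and C10, and partner B is `[O:9]=[C:3]([O:1][OH:6])c1ccc([N+](=O)[O-])cc1`, which bears O1, C3, O6, H6 and O9.

Reading partner A: the vinyl group, C5 and C10, hangs on a five-membered ring holding sulfur and nitrogen. C5 is the carbon on the ring and C10 is the methylene end. Reading partner B: a benzene ring carries a nitro group opposite the carbon bearing C3. C3 has a double bond to O9 and a single bond to O1, O1 is bonded to O6, and O6 carries H6. Three bonds form: C10-O6, C5-O6 and H6-O9. Two break: O6-H6 and O6-O1. So O6 leaves partner B for the two alkene carbons, and H6 moves over to O9. Along the way C10-C5 drops to a single bond, O1-C3 rises to a double bond and C3-O9 drops to a single bond. The drawn product from the alkene has a three-membered ring with one oxygen in it, and the other product is a carboxylic acid.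

The forecaster reasoned that the ring conjugated with the double bond would make the alkene somewhat less nucleophilic. The forecaster thought the nitro group should pull electron density out of the peroxide and make O6 a better electrophile. The forecaster argued that this would lower the barrier compared with an unsubstituted peracid. It expected a barrier set by the balance of a modestly deactivated alkene against an activated oxidant. On the geometry, O6 should approach C10 more closely. The forecaster reasoned that C5 would carry positive character, and that the bond from O6 to C5 would stay longer. The proton H6 should still sit on O6 with O6-H6 only slightly stretched. The forecaster concluded that the transition state would be early. It reasoned that the forming carbon-oxygen bonds would be long, that the proton would have hardly moved and that O6-O1 would be only moderately stretched.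

Now the calculation. What follows is electronic energy at ωB97M-V/def2-TZVP on geometries from B3LYP-D3(BJ)/def2-SVP in the gas phase, with each barrier counted from the separated molecules, wherever nothing else is named. Between the two sides of the arrow the calculation arrives at a reaction energy that comes to -49.2 kcal/mol between the separate, relaxed molecules of the two sides, in electronic energy at ωB97M-V/def2-TZVP//B3LYP-D3(BJ)/def2-SVP in the gas phase. How high is the pass between them? Keeping the structures of the saddle point and of the minima on both sides as B3LYP-D3(BJ)/def2-SVP gave them, the barrier in electronic energy above the separated molecules in the gas phase is 10.2 kcal/mol at B3LYP-D3(BJ)/def2-SVP, 23.4 kcal/mol at M06-2X/6-311+G(d,p), 25.8 kcal/mol at M06-2X/def2-TZVP, 14.0 kcal/mol at PBE0-D3(BJ)/def2-SVP and 22.4 kcal/mol at ωB97M-V/def2-TZVP. The blind forecast of 13.5 kcal/mol for the barrier in electronic energy above the separated molecules at ωB97M-V/def2-TZVP//B3LYP-D3(BJ)/def2-SVP in the gas phase was 8.9 kcal/mol too low.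

What does each partner pay at the saddle point? The electronic distortion energy of partner B at B3LYP-D3(BJ)/def2-SVP in the gas phase, 23.7 kcal/mol, is larger than that of partner A, 2.1 kcal/mol. The distorted partners then meet with an electronic interaction energy of -15.5 kcal/mol between the two distorted partners at the transition state at B3LYP-D3(BJ)/def2-SVP in the gas phase.

Next, the geometry of that saddle point, which has a single imaginary frequency of 459i cm-1. The optimised structure shows C10-O6 measuring 1.95 Å at the transition state. At the other alkene carbon it shows C5-O6 measuring 2.31 Å. The forecast of 2.25 Å for C5-O6 was 0.06 Å too short, which counts as a hit. For the proton, the path has O6-H6 measuring 0.99 Å at the reactant end of the path and then O6-H6 measuring 1.00 Å at the transition state. The forecast of 1.02 Å for O6-H6 was 0.02 Å too long, which counts as a hit. The peroxide link runs through O6-O1 measuring 1.42 Å at the reactant end of the path and then O6-O1 measuring 1.80 Å at the transition state. On the receiving side of the proton there is H6-O9 measuring 1.70 Å.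

The bond orders are of Wiberg's kind, in the IAO basis and the charges are IAO charges, at B3LYP-D3(BJ)/def2-SVP. Charge passes between the molecules: partner A has given up 0.30 e of charge at the transition state, and partner B has taken up 0.30 e of charge at the transition state. On O1 the path has a charge of -0.16 e on O1 at the reactant end of the path and then a charge of -0.32 e on O1 at the transition state. For the two carbon-oxygen contacts, the bond order of C10-O6 at the transition state, 0.38, is larger than that of C5-O6, 0.19.

How far has each bond come? Along the path the bonds change in one stage. Along the path C10-O6 changes before C5-O6, and along the path H6-O9 and O6-H6 change together. C10-O6 has made 40% of its change in bond order at the transition state, and C5-O6 has made 21% of its change in bond order. On the peroxide side, O6-O1 has made 46% of its change in bond order. For the proton's two bonds, O6-H6 has made 7% of its change in bond order, and H6-O9 has made 7% of its change in bond order. The overall measures: the several forming and breaking bonds have made 24% of their change in bond order on average, with a synchronicity of 0.61 at the transition state. The blind forecast that the transition state would be early holds: the saddle point is early.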